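Two bonds have to be made in `C/[N+:8]([O-:5])=[CH:4]/c1cccs1.N#C/[CH:6]=[CH:9]/C#N>>C[N:8]1[O:5][C@@H:9](C#N)[C@H:6](C#N)[C@@H:4]1c1cccs1`: C4-C6 and O5-C9 form. C4-N8 drops to a single bond, and so does C6-C9. C4 carries the thiophene ring and N8 the methyl group, while C6 and C9 each carry a cyano group. C4, N8 and O5 come from one molecule, C6 and C9 from the other, and these five atoms make up the new ring.

As drawn, from left to right, this step is a 1,3-dipolar cycloaddition of a nitrone to an alkene.

How high is the barrier of this step, and how many numbers can rightly carry that name for one and the same saddle point? Unless something else is named, an energy here is an electronic energy at ωB97M-V/def2-TZVP on geometries from B3LYP-D3(BJ)/def2-SVP in the gas phase and a barrier is counted from the complex of the two partners. The saddle point of the step stands at an 18.3 kcal/mol barrier above the complex of the two partners, in electronic energy at ωB97M-V/def2-TZVP//B3LYP-D3(BJ)/def2-SVP in the gas phase.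

What changes when the energy is no longer the bare electronic one? Next comes an 18.6 kcal/mol barrier above the complex of the two partners, in electronic energy with zero-point energy at ωB97M-V/def2-TZVP//B3LYP-D3(BJ)/def2-SVP in the gas phase. The step then has a 17.5 kcal/mol barrier above the complex of the two partners, in enthalpy at ωB97M-V/def2-TZVP//B3LYP-D3(BJ)/def2-SVP in the gas phase.

The next quantity is the activation height that enters a rate constant, with thermal motion at a given temperature counted in. For this step the calculation has a 20.6 kcal/mol barrier above the complex of the two partners, in free energy (harmonic, 1 atm) at ωB97M-V/def2-TZVP//B3LYP-D3(BJ)/def2-SVP in the gas phase. The treatment of the low modes enters with a 20.0 kcal/mol barrier above the complex of the two partners, in free energy (low modes after Grimme, 1 atm) at ωB97M-V/def2-TZVP//B3LYP-D3(BJ)/def2-SVP in the gas phase. With the other standard state, the step shows a 20.6 kcal/mol barrier above the complex of the two partners, in free energy (harmonic, 1 M) at ωB97M-V/def2-TZVP//B3LYP-D3(BJ)/def2-SVP in the gas phase. The low-mode treatment then stands at a 20.0 kcal/mol barrier above the complex of the two partners, in free energy (low modes after Grimme, 1 M) at ωB97M-V/def2-TZVP//B3LYP-D3(BJ)/def2-SVP in the gas phase.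

What happens if the structures stay as they are and only the method of the energy is exchanged? In the calculation, on the geometries optimised at B3LYP-D3(BJ)/def2-SVP, the saddle point's and those of the minima on both sides, the barrier in electronic energy above the complex of the two partners in the gas phase comes to 19.1 kcal/mol at B3LYP-D3(BJ)/def2-SVP, 20.1 kcal/mol at B3LYP/6-31G(d), 22.1 kcal/mol at B3LYP-D3(BJ)/def2-TZVP, 20.9 kcal/mol at ωB97X-D/def2-TZVP and 18.3 kcal/mol at ωB97M-V/def2-TZVP.

What does a surrounding continuum do to the saddle point and the complex? For one solvent, the barrier, counted from the complex of the two partners, moves by 0.7 kcal/mol on the way from the gas phase into the SMD (solvation model based on density) continuum model of acetonitrile, at B3LYP-D3(BJ)/def2-SVP, in electronic energy: the two values count as about the same. For the other, the barrier, counted from the complex of the two partners, moves by 0.0 kcal/mol on the way from the gas phase into the SMD (solvation model based on density) continuum model of toluene, at B3LYP-D3(BJ)/def2-SVP, in electronic energy: the two values count as about the same.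

Where does the step lead, once the ring is closed?

The step has a reaction energy of -13.5 kcal/mol between the minima at the two ends of the path, in electronic energy at ωB97M-V/def2-TZVP//B3LYP-D3(BJ)/def2-SVP in the gas phase.

The path has a reaction energy of -1.9 kcal/mol between the minima at the two ends of the path, in electronic energy at B3LYP-D3(BJ)/def2-SVP in the gas phase.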